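`C[C:5](=[O:2])[CH:4]=[C:3]=[O:6].N#Cc1ccc([NH2:8])cc1`

At first sight of the two structures the forecaster pictured a single cyclic hand-off: N8 should add to the central ketene carbon C3, and H8 should pass to the ketone oxygen O2. Before weighing that picture, what does the drawing itself contain?

The step drawn here, read from left to right, is an addition of an amine to an alpha-oxoketene.

Partner A is `C[C:5](=[O:2])[CH:4]=[C:3]=[O:6]`, which bears O2, C3, C4, C5 and O6, and partner B is `N#Cc1ccc([NH2:8])cc1`, which bears N8 and H8. In partner A the ketone carbon C5 carries a methyl group and O2, and C4 links C5 to the ketene carbon C3, which carries O6. In partner B the nitrogen N8 stands on a benzene ring with a cyano group para to it. Reading across the arrow, two bonds form, C3-N8 and O2-H8, and one breaks, N8-H8. In the same step C5-C4 rises to a double bond, while O2-C5 and C4-C3 drop to single bonds.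

What can be argued about the ease of this from the structures alone? The forecaster reasoned that O2 and C3 would already be held in an arrangement that puts H8 where it needs to go. It thought that C3 would be highly activated by O6 and by the acyl group. It argued that the cyano group would pull density from N8 and make it a weaker nucleophile. That should push the barrier up a little. The forecaster reasoned that a more acidic N8-H8 would partly compensate. From these two pulls the forecaster inferred a figure for the barrier above the separated molecules. The step should be easy and strongly downhill, and the forecaster concluded that the transition state would be early. N8-H8 should be barely stretched from its normal value. The O2-H8 contact should stay long, with H8 clearly belonging to N8. It guessed a length for each of the two.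

Three things now have to be known: how high the barrier is, where H8 stands, and how far the bonds have come. Energies need a convention: barriers are counted from the separated molecules; unless something else is named they are given in electronic energy, in the gas phase, at ωB97M-V/def2-TZVP//B3LYP-D3(BJ)/def2-SVP.

What separates the two sides of the arrow? Between them stands a reaction energy in electronic energy between the separate, relaxed molecules of the two sides at ωB97M-V/def2-TZVP//B3LYP-D3(BJ)/def2-SVP in the gas phase that comes to -33.9 kcal/mol.

How high is the saddle point? The climb from the complex comes out as a barrier in electronic energy above the complex of the two partners at ωB97M-V/def2-TZVP//B3LYP-D3(BJ)/def2-SVP in the gas phase that comes to 4.5 kcal/mol. The figure from the separated molecules is a barrier in electronic energy above the separated molecules at ωB97M-V/def2-TZVP//B3LYP-D3(BJ)/def2-SVP in the gas phase that comes to -4.0 kcal/mol. The blind forecast of 8.0 kcal/mol for the barrier in electronic energy above the separated molecules at ωB97M-V/def2-TZVP//B3LYP-D3(BJ)/def2-SVP in the gas phase came out 12.0 kcal/mol too high.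

What does each partner pay to reach that geometry? The electronic distortion energy of partner B at B3LYP-D3(BJ)/def2-SVP in the gas phase, 0.3 kcal/mol, is smaller than that of partner A, 4.8 kcal/mol. Against that cost stands an electronic interaction energy of -14.9 kcal/mol between the two distorted partners at the transition state at B3LYP-D3(BJ)/def2-SVP in the gas phase.

Which pairing of frontier orbitals is the closer one? Partner B has the HOMO of partner B at -6.1 eV at B3LYP-D3(BJ)/def2-SVP, and partner A has the LUMO of partner A at -1.7 eV at B3LYP-D3(BJ)/def2-SVP. The gap from the HOMO of partner B to the LUMO of partner A at B3LYP-D3(BJ)/def2-SVP, 4.4 eV, is smaller than the gap from the HOMO of partner A to the LUMO of partner B at B3LYP-D3(BJ)/def2-SVP, 6.1 eV.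

Now the geometry, beginning with the new bond at C3. The optimised structure has a C3-N8 distance of 2.59 Å at the transition state, and the path ends with a C3-N8 distance of 1.44 Å at the product end of the path.

What of H8 itself? Its bond to N8 stands at an N8-H8 distance of 1.02 Å at the reactant end of the path and at an N8-H8 distance of 1.02 Å at the transition state. The forecast of 1.12 Å for N8-H8 came out 0.10 Å too long, which counts as a hit.

And the gap that H8 has to cross to reach O2? The path ends with an O2-H8 distance of 0.98 Å at the product end of the path, and the optimised structure has an O2-H8 distance of 1.80 Å at the transition state. The forecast of 1.48 Å for O2-H8 came out 0.32 Å too short.

Lengths alone leave the remaining bonds unanswered, and a measure comes next: the charges are IAO charges and the bond orders are of Wiberg's kind, in the IAO basis, at B3LYP-D3(BJ)/def2-SVP.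

Within partner A the calculation locates a bond order of 1.12 for C5-C4 at the transition state, a bond order of 1.72 for O2-C5 and a bond order of 1.55 for C4-C3. At the ketene end stands a bond order of 2.09 for C3-O6.

What of the three bonds that form and break? The bond that has to go shows a bond order of 0.82 for N8-H8. The bond order of O2-H8 at the transition state, 0.08, and that of C3-N8, 0.08, are about the same.

How much of each change has happened by this point? O2-H8 has made 6% of its change in bond order at the transition state, C3-N8 has made 8% of its change in bond order, and N8-H8 has made 6% of its change in bond order. On average the three forming and breaking bonds stand at 7% of their change in bond order. O2-H8 and N8-H8 are about equally far along at the transition state. The measure of how evenly the three bonds move is a synchronicity of 0.92 at the transition state.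

Where, then, does this saddle point stand along the path? The blind forecast that the transition state would be early holds: this is an early transition state.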